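Let us put the cyano member on the board: `N#C[c:8]1[cH:9][cH:5]o[cH:6]1.C[N:2]=[O:4]>>C[N:2]1[C@@H:5]2O[C@@H:6]([C:8](C#N)=[CH:9]2)[O:4]1`. C5-N2 and C6-O4 have to form, with N2 and O4 both coming from `C[N:2]=[O:4]`. C5-C9 drops to a single bond, C8-C6 drops to a single bond, N2-O4 drops to a single bond, and C9-C8 rises to a double bond.

Now the one change. The ring molecule here is `N#C[c:8]1[cH:9][cH:5]o[cH:6]1`, with the cyano group on C8. Its counterpart is `CO[c:8]1[cH:9][cH:5]o[cH:6]1`, with the methoxy group on that atom, and the second molecule stays as it is. C8 takes on no new bond of its own. It is joined to C6, which does, and C9 stands between C8 and C5.

So what does swapping this group do to the barrier? And do the new bonds at C6 and at C5 answer to it in different ways?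

For the energies, energies are given in electronic energy at ωB97M-V/def2-TZVP//B3LYP-D3(BJ)/def2-SVP in the gas phase and a barrier is counted from the separated molecules, unless something else is named. On the barrier, the calculation finds that going from the methoxy member to the cyano member raises the barrier in electronic energy above the separated molecules at ωB97M-V/def2-TZVP//B3LYP-D3(BJ)/def2-SVP in the gas phase by 6.3 kcal/mol, from 18.7 kcal/mol to 25.0 kcal/mol.

Now we look at each transition state. In both members the reacting atoms form a ring of six atoms, and both are exo. For the bonds, bond orders are Wiberg bond orders in the IAO basis, at B3LYP-D3(BJ)/def2-SVP.

We begin with C6-O4, the new bond next to C8. How far has it come in each member, and how evenly do the two new bonds change? Here the two members are about the same in the mean share of their change in bond order that the two forming bonds have made, the share of its change in bond order that C6-O4 has made and the synchronicity, all at the transition state.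

Then we take C5-N2, with C9 between it and C8. In the calculation, C5-N2 has covered 67% of the way to its product bond order at the transition state of the cyano member, while C5-N2 has covered 62% of the way to its product bond order at the transition state of the methoxy member.

Which of the two new bonds stands further on within each member? We read that at the transition state of the cyano member, C5-N2 is further along than C6-O4, and C5-N2 is further along than C6-O4 at the transition state of the methoxy member.

Where on the path do these saddle points sit? For that, the transition state is central in both members.

Where does each step end? The drawn products are `CN1O[C@H]2O[C@@H]1C=C2C#N` and `COC1=C[C@H]2O[C@@H]1ON2C`, and the reaction energy in electronic energy between the separate, relaxed molecules of the two sides at ωB97M-V/def2-TZVP//B3LYP-D3(BJ)/def2-SVP in the gas phase for the methoxy member, -12.7 kcal/mol, is lower than that for the cyano member, -5.9 kcal/mol.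

Finally we go back to the barriers at the geometry's own level, where the barrier in electronic energy above the separated molecules at B3LYP-D3(BJ)/def2-SVP in the gas phase for the methoxy member, 12.0 kcal/mol, is lower than that for the cyano member, 18.6 kcal/mol.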